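How high is the barrier of the step `CO[B:7](OC)[CH2:5][C:2]#[CH:9].CC[CH:3]=[O:6]>>CC[C@@H:3]([CH:9]=[C:2]=[CH2:5])[O:6][B:7](OC)OC`, and what does its transition state look like?

The forecaster could see the structures and the bonds that change, but it could see no number of the calculation. As drawn, from left to right, this step is a propargylboration of an aldehyde, in which the far end of the triple bond takes the carbonyl carbon over a ring of six. Partner A is `[CH:9]#[C:2][CH2:5][B:7](OC)OC`, which bears C2, C5, B7 and C9, and partner B is `CC[CH:3]=[O:6]`, which bears C3 and O6. As drawn, two bonds form, C9-C3 and B7-O6, and one breaks, C5-B7. O6-C3 drops to a single bond, C2-C9 drops from a triple to a double bond and C2-C5 gains double-bond character.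

The forecaster reasoned that the lone pairs of the two methoxy oxygens would donate into the empty boron orbital. That donation should blunt the acidity of boron toward O6. The first complexation should then be weak, and the forecaster concluded that the climb from the complex would be a real one. The propargyl unit was thought to be a poorer nucleophile than an allyl unit. The barrier was expected to sit somewhat above that of an allyl analogue.

For the geometry, the forecaster pictured the boron-oxygen, carbon-carbon and carbon-boron changes as coupled, each partly developed. The forecaster expected the boron-oxygen bond to be fairly advanced because coordination at boron should come first and activate the carbonyl. The forming carbon-carbon bond should stay long. That pattern should place the transition state in the middle of the path, with a look neither clearly of the reactants nor clearly of the product.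

The answer takes the barrier up first. Barriers are counted from the complex of the two partners; unless something else is named they are given in free energy (harmonic, 1 M), in the gas phase, at PBE0-D3(BJ)/def2-TZVP//B3LYP-D3(BJ)/def2-SVP. The calculation arrives at a barrier in free energy (harmonic, 1 M) above the complex of the two partners at PBE0-D3(BJ)/def2-TZVP//B3LYP-D3(BJ)/def2-SVP in the gas phase that comes to 12.7 kcal/mol. The blind forecast of 19.0 kcal/mol for the barrier in free energy (harmonic, 1 M) above the complex of the two partners at PBE0-D3(BJ)/def2-TZVP//B3LYP-D3(BJ)/def2-SVP in the gas phase was 6.3 kcal/mol too high. For the step as a whole, the computed figure is a reaction energy in free energy (harmonic, 1 M) between the minima at the two ends of the path at PBE0-D3(BJ)/def2-TZVP//B3LYP-D3(BJ)/def2-SVP in the gas phase that comes to -36.0 kcal/mol. The saddle point has a single imaginary frequency of 324i cm-1, and the path has a single stage.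

Next come the lengths at that saddle point, starting with the new carbon-carbon contact. The optimised structure has C9-C3 at 2.21 Å at the transition state. The forecast of 2.15 Å for C9-C3 was 0.06 Å too short, which counts as a hit. For the boron-oxygen contact, the same structure has B7-O6 at 1.56 Å. The forecast of 1.62 Å for B7-O6 was 0.06 Å too long, which counts as a hit. The third bond on the list has C5-B7 at 1.60 Å at the reactant end of the path and C5-B7 at 1.76 Å at the transition state. The two new bonds finish with C9-C3 at 1.52 Å at the product end of the path and B7-O6 at 1.37 Å.

The motion across the saddle point comes next. C9-C3 makes up 80% of the stretching of the three forming and breaking bonds in the imaginary mode, while B7-O6 makes up 8% of the stretching of the three forming and breaking bonds in the imaginary mode. C5-B7 makes up 12% of the stretching of the three forming and breaking bonds in the imaginary mode.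

What does it cost to reach this geometry? The electronic distortion energy of partner B at B3LYP-D3(BJ)/def2-SVP in the gas phase, 10.5 kcal/mol, is smaller than that of partner A, 41.6 kcal/mol. Against that stands an electronic interaction energy of -50.3 kcal/mol between the two distorted partners at the transition state at B3LYP-D3(BJ)/def2-SVP in the gas phase. On the orbital side, the gap from the HOMO of partner A to the LUMO of partner B at B3LYP-D3(BJ)/def2-SVP, 6.1 eV, is smaller than the gap from the HOMO of partner B to the LUMO of partner A at B3LYP-D3(BJ)/def2-SVP, 8.1 eV.

The last question is how far each bond has come. By bond order is meant the Wiberg bond order in the IAO basis, by charge the IAO charge, at B3LYP-D3(BJ)/def2-SVP. The computed values are a C9-C3 bond order of 0.29 at the transition state, a B7-O6 bond order of 0.69 and a C5-B7 bond order of 0.65. C9-C3 stands at 30% of its change in bond order, and B7-O6 stands at 62% of its change in bond order. C5-B7 stands at 29% of its change in bond order. At the transition state, C9-C3 is less advanced than B7-O6. Along the path B7-O6 changes before C5-B7. The three forming and breaking bonds have made 40% of their change in bond order on average at the transition state. The blind forecast that the transition state would be central holds: the transition state is central.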